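`Clc1ccccc1[N:9]=[N+:7]=[N-:5].C[C:3](C)=[CH2:8]`

Two bonds have to be made between the two molecules: N9-C8 forms and N5-C3 forms. In the same step, N9-N7 drops to a single bond and C8-C3 drops to a single bond. N5-N7 is drawn as a double bond in the azide and again in the product, and no atom leaves either molecule. The whole change, as drawn, is `Clc1ccccc1[N:9]=[N+:7]=[N-:5].C[C:3](C)=[CH2:8]>>C[C:3]1(C)[N:5]=[N:7][N:9](c2ccccc2Cl)[CH2:8]1`.

The azide is `Clc1ccccc1[N:9]=[N+:7]=[N-:5]`, ortho-chlorophenyl azide. It holds a chain of three nitrogens: N9 is bonded to the benzene ring, N7 stands in the middle with a formal positive charge, and N5 stands at the free end with a formal negative charge. The chlorine sits on the ring carbon next to the one that bears N9. The other position next to that carbon bears a hydrogen, as do the remaining ring positions, four hydrogens in all.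

The alkene is `C[C:3](C)=[CH2:8]`, isobutene. Its double bond joins C3, which bears two methyl groups and no hydrogen, to C8, a methylene end with two hydrogens.

The product is `C[C:3]1(C)[N:5]=[N:7][N:9](c2ccccc2Cl)[CH2:8]1`, a triazoline. Its ring has five atoms, running from C3 through N5, N7, N9 and C8 back to C3. Each substituent stays on the atom that bore it in the starting molecules. The ortho-chlorophenyl group stands on N9, which has C8 as its ring neighbour on one side and N7 on the other. The two methyl groups stand on C3, which carries no hydrogen in the ring, and the two hydrogens of the methylene end stand on C8.

A card of this reaction's class is counted over 46 reactions that we have computed ourselves, each with a path that joins its two ends; each is, as drawn, a 1,3-dipolar cycloaddition of an azide to an alkene; all of them are computed here along the path that bonds the substituted carbon of the alkene to the terminal nitrogen of the azide, and pair an azide with a 1,1-disubstituted alkene. The level is ωB97M-V/def2-TZVP//B3LYP-D3(BJ)/def2-SVP in the gas phase, the energies are electronic, and a barrier counts from the separated molecules. The card's median barrier is 19.2 kcal/mol, and eight of ten of its barriers lie between 15.7 kcal/mol and 22.0 kcal/mol. The card's test on itself: each member is left out in turn and given the median of the others; the mean absolute error is 2.5 kcal/mol, and 33% of the estimates lie within two kcal/mol. Left out in its turn, this reaction is given 19.2 kcal/mol. The calculation gives a barrier of 19.2 kcal/mol. This barrier lies inside the span in which eight of ten of the card's barriers lie. The estimate came out exactly right, to the tenth; the card's mean error is 2.5 kcal/mol. At the saddle point, for N9-C8 the card's middle eight tenths run from 2.02 Å to 2.18 Å, the card's estimate is 2.12 Å, the calculated length 2.16 Å; for N5-C3 the card's middle eight tenths run from 2.14 Å to 2.28 Å, the card's estimate is 2.19 Å, the calculated length 2.13 Å. As judged by how far its bonds have changed, the saddle point is early.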